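Faced with `CCCc1ccc([N:4]2[CH2:5][C:8]2(C#N)C#N)cc1>>CCCc1ccc([N+:4](=[CH2:5])[C-:8](C#N)C#N)cc1`, the forecaster thought of a contest between the cost of losing a ring bond and the help that the groups at its two ends could give.

The step drawn here, read from left to right, is a ring opening of an aziridine to an azomethine ylide.

The reactant holds a three-membered ring. N4 carries a para-propylphenyl group, C8 carries two cyano groups, and C5 is a plain methylene end. C8-C5 breaks, and N4-C5 rises to a double bond.

What should settle the height of the barrier? The forecaster reasoned that the height would depend on how well the developing charges are stabilized and on the price of the broken carbon-carbon bond. It expected the two cyano groups to spread the negative charge growing at C8, easing the transition state as well as the product. It expected the aryl ring on N4 to take up positive charge from the nitrogen, a mistaken premise, since an iminium nitrogen has a full octet and its charge cannot spread into the ring by resonance. The methylene end would be cheap to flatten but should offer no extra help. The forecaster argued that the strong carbon-carbon bond would still be costly to break. It expected a barrier below that of an unactivated aziridine, and it guessed one figure for it.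

Where should the transition state lie? The forecaster expected C8-C5 to stretch from a normal single-bond length toward a nonbonded separation in the open product. It reasoned that a product above the closed ring would push the transition state toward the product, and that the two cyano groups would pull it back. It expected a central transition state, with a guessed value for C8-C5 there.

How high is the climb? Unless something else is named, an energy here is an electronic energy with zero-point energy at ωB97M-V/def2-TZVP on geometries from B3LYP-D3(BJ)/def2-SVP in the gas phase, and a barrier is counted from the reactant at its lowest located minimum. The calculation gives a barrier in electronic energy with zero-point energy above the reactant at its lowest located minimum at ωB97M-V/def2-TZVP//B3LYP-D3(BJ)/def2-SVP in the gas phase that comes to 30.8 kcal/mol. The blind forecast of 24.0 kcal/mol for the barrier in electronic energy with zero-point energy above the reactant at its lowest located minimum at ωB97M-V/def2-TZVP//B3LYP-D3(BJ)/def2-SVP in the gas phase was 6.8 kcal/mol too low.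

And the two ends of the step? The step as a whole comes to a reaction energy of 5.7 kcal/mol in electronic energy with zero-point energy between the separate, relaxed molecules of the two sides at ωB97M-V/def2-TZVP//B3LYP-D3(BJ)/def2-SVP in the gas phase.

How long is the ring bond at the transition state? The path opens with C8-C5 at 1.52 Å at the reactant end of the path and arrives at C8-C5 at 2.00 Å at the transition state. The forecast of 2.08 Å for C8-C5 was 0.08 Å too long, which counts as a hit.

What do the two carbons of that bond carry along the way? By bond order is meant the Wiberg bond order in the IAO basis, by charge the IAO charge, at B3LYP-D3(BJ)/def2-SVP. The path holds C8 with a charge of 0.05 e at the reactant end of the path, then C8 with a charge of -0.04 e at the transition state. On the methylene end it holds C5 with a charge of -0.12 e at the reactant end of the path, then C5 with a charge of -0.10 e at the transition state.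

How far have the bonds come at the saddle point? The optimised structure has a bond order of 0.51 for C8-C5, beside a bond order of 1.23 for N4-C5. C8-C5 has made 57% of its change in bond order. The path has a single stage. The blind forecast that the transition state would be central holds: the transition state is central.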